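In `N#Cc1ccc([C@@H:7]([C:9]#[CH:3])[O:5][CH:4]=[CH2:6])cc1>>N#Cc1ccc([CH:7]=[C:9]=[CH:3][CH2:6][CH:4]=[O:5])cc1`, which bonds have to be made and broken, and how far apart do two kinds of calculation put the barrier of this step?

The bond to be made is C6-C3, and the bond to be broken is O5-C7. As drawn, from left to right, this step is a propargyl Claisen-type [3,3]-sigmatropic rearrangement to an allene.

Start with the reactant `[CH:3]#[C:9][C@@H:7]([O:5][CH:4]=[CH2:6])c1ccc(C#N)cc1`, a vinyl ether. Its oxygen, O5, holds two carbons. On one side stands C4, which bears one hydrogen and is doubly bonded to C6, a methylene end. On the other side stands C7, a stereocentre as drawn, which bears one hydrogen, a benzene ring with a cyano group para to C7, and the alkyne carbon C9. C9 is triply bonded to C3, the terminal carbon, which bears one hydrogen.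

Read the reacting atoms as a chain: C6, C4, O5, C7, C9, C3. Its two ends, C6 and C3, are the atoms that join, and at the saddle point these reacting atoms form a ring of six atoms. Four bonds change their order in the same step. C4-O5 rises to a double bond, and C6-C4 drops to a single bond. C7-C9 rises to a double bond, and C9-C3, triple in the reactant, drops to a double bond.

What is new in the product `N#Cc1ccc([CH:7]=[C:9]=[CH:3][CH2:6][CH:4]=[O:5])cc1` is the aldehyde at C4 and the allene running through C7, C9 and C3, with the methylene carbon C6 joining the two. C7 still bears its hydrogen and the benzene ring with its cyano group, and C3 still bears its hydrogen.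

The geometries come from B3LYP-D3(BJ)/def2-SVP; the barriers, electronic energies in the gas phase, count from the reactant at its lowest located minimum. Between B3LYP-D3(BJ)/def2-SVP and ωB97M-V/def2-TZVP this step's barrier moves by +6.5 kcal/mol: from 23.7 kcal/mol to 30.2 kcal/mol. The class's own record, 112 steps computed alike: a median move of +4.7 kcal/mol, eight of ten from +4.0 kcal/mol to +6.5 kcal/mol: this step lies at the upper edge of that span. A next step of this class computed alike: its barrier at B3LYP-D3(BJ)/def2-SVP plus the class's median, give or take 1.8 kcal/mol, is what to expect at ωB97M-V/def2-TZVP: it held in eight of ten or more of these steps. This step's own sum, 28.4 kcal/mol, misses its barrier at ωB97M-V/def2-TZVP by 1.8 kcal/mol: within the allowance; without the median added the miss is 6.5 kcal/mol; this step is itself among the 112 steps counted.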